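Start with the drawings. The diene `[CH2:3]=[CH:8]/[CH:5]=[CH:9]/C1CC1` has a cyclopropyl group on C9, one end of its four-carbon chain, and C3 at the other end is a bare methylene. The alkene is `[CH2:4]=[CH:1]C=O` in the formyl member and `[CH2:4]=[CH:1][N+](=O)[O-]` in the nitro member. In each, the group sits on C1 and C4 is a methylene end. Two bonds form, C3-C4 and C9-C1, and a six-membered ring closes. C8-C5 rises to a double bond, while C3-C8, C5-C9 and C4-C1 drop to single bonds. The one change sits directly on an atom that gains a bond, and C9, the atom it bonds to, carries the cyclopropyl group.

The forecaster reasoned that the comparison would rest on the group on C1. It reasoned that the formyl group would pull only moderately on the alkene. It thought the nitro group with its formally positive nitrogen would be the much stronger acceptor. That group was expected to sink the empty orbital of the alkene further and give a better energy match with the filled orbital of the diene. The forecaster expected the nitro member to have the lower barrier and guessed a size for the gap.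

Energies are given in electronic energy at ωB97M-V/def2-TZVP//B3LYP-D3(BJ)/def2-SVP in the gas phase, unless something else is named, and a barrier is counted from the separated molecules. The members are compared by their exo transition states, and the endo ones are left out. The blind forecast that the nitro member would have the lower barrier holds: the barrier in electronic energy above the separated molecules at ωB97M-V/def2-TZVP//B3LYP-D3(BJ)/def2-SVP in the gas phase for the nitro member, 14.4 kcal/mol, is lower than that for the formyl member, 16.7 kcal/mol. In the calculation, the barrier in electronic energy above the separated molecules at ωB97M-V/def2-TZVP//B3LYP-D3(BJ)/def2-SVP in the gas phase of the nitro member lies 2.3 kcal/mol below that of the formyl member. For the size of that gap, the blind forecast of 2.5 kcal/mol for the gap by which the nitro member would lie below the other, both barriers taken in electronic energy above the separated molecules at ωB97M-V/def2-TZVP//B3LYP-D3(BJ)/def2-SVP in the gas phase, came out 0.2 kcal/mol too large, which counts as a hit.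

Now the transition states, one bond at a time. The changed group stands on C1. The next bond to ask about is C9-C1. C9-C1 at the transition state of the nitro member, 2.77 Å, is longer than that bond at the transition state of the formyl member, 2.70 Å.

Then the other forming bond, C3-C4, whose carbon C4 stands next to C1. The bond orders are of Wiberg's kind, in the IAO basis, at B3LYP-D3(BJ)/def2-SVP. Taking the formyl member alone, C9-C1 at the transition state of the formyl member, 2.70 Å, is longer than C3-C4, 2.01 Å, and at the transition state of the formyl member, C3-C4 is further along than C9-C1. Over in the nitro member, C3-C4 at the transition state of the nitro member, 1.98 Å, is shorter than C9-C1, 2.77 Å, and at the transition state of the nitro member, C9-C1 is less advanced than C3-C4. Side by side, the two members are about the same in the C3-C4 distance and the mean share of their change in bond order that the two forming bonds have made, all at the transition state.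

How evenly do the two forming bonds change? The synchronicity at the transition state of the formyl member, 0.57, is larger than that at the transition state of the nitro member, 0.50. Along the path, the transition state is early in both members. At the far end of the step, the reaction energy in electronic energy between the separate, relaxed molecules of the two sides at ωB97M-V/def2-TZVP//B3LYP-D3(BJ)/def2-SVP in the gas phase for the nitro member, -50.4 kcal/mol, is lower than that for the formyl member, -43.2 kcal/mol.

Does the C9-C1 distance at the transition state go along with the barrier here?

In this pair the lower barrier in electronic energy above the separated molecules at ωB97M-V/def2-TZVP//B3LYP-D3(BJ)/def2-SVP in the gas phase goes with the longer C9-C1 distance at the transition state.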